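The bonds that have to be made and broken, by their labels, come from this reaction: `C[C@H:9]1[CH2:3]C[C@:6]1(C)[O:7]O>>C[C@H:9]([O:7]O)[C:6]1(C)C[CH2:3]1`. The steps classed with this one are steps that start from one molecule, taken from two public data sets and computed anew; they share one pattern of bonds with it: a carbon-carbon bond forms, a carbon-oxygen bond forms, a carbon-carbon bond breaks and a carbon-oxygen bond breaks. The sorting looks at the changing bonds and at which of them share an atom, at nothing beyond in the molecule; the members hold up to 10 non-hydrogen atoms.

By label, C6-C3 and C9-O7 form, while C9-C3 and C6-O7 break. The reactant is a cyclobutane that carries a hydroperoxy group. Its four-membered ring runs from C9 to C3, on to an unlabelled methylene, on to C6 and back to C9. C9 bears one methyl group and one hydrogen. C3 is a ring methylene with two hydrogens. C6 bears a methyl group and the hydroperoxy group; O7 is the oxygen of that group bonded to carbon, and the oxygen beyond it ends in a hydrogen. Both C6 and C9 are drawn with a defined configuration in the reactant. At the saddle point the reacting atoms C3, C6, C9 and O7 form a ring of four atoms.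

The product is a cyclopropane: the new C6-C3 bond closes a three-membered ring of C6, C3 and the unlabelled methylene. The new C9-O7 bond puts the hydroperoxy group on C9, now a side-chain carbon with its methyl group and hydrogen, attached to the ring at C6. C6 now bears its methyl group and that side chain, with no oxygen on it, and only C9 is drawn with a defined configuration.

The two barriers are taken from the minimum at the reactant end of the path; one level serves throughout, B3LYP-D3(BJ)/def2-SVP, for geometries and harmonic frequencies too; free energies are for an ideal gas at 1 atm, 298.15 K; in this class one molecule passes through the saddle point. To reach a free energy of activation the electronic barrier is corrected for zero-point energy, for thermal enthalpy and, through minus the temperature times its change, for entropy. The electronic barrier of this step, 84.9 kcal/mol, becomes 80.2 kcal/mol in free energy: the correction amounts to -4.7 kcal/mol. -1.5 kcal/mol is the entropy term by itself: translation and nearly all rotation of the single molecule carry through to the saddle point unchanged. In the 92 steps counted for this class the median correction is -4.9 kcal/mol, four in five from -6.5 kcal/mol to -2.4 kcal/mol; this step's correction lies inside that range. For a further step of the class: its electronic barrier less 4.9 kcal/mol, margin 2.5 kcal/mol: enough in at least four of five counted steps. What the median correction gives here, 80.0 kcal/mol, misses the computed 80.2 kcal/mol by 0.2 kcal/mol: inside the margin.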